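What could a forecaster see here, and what stayed hidden? It saw the drawn reaction, `COC(=O)[CH:9]=[N+:5]=[N-:3].C[C:8](C)=[CH2:4]>>COC(=O)[C@@H:9]1[N:5]=[N:3][CH2:4][C:8]1(C)C`, the list of bonds that change, and the method to be used. It saw no length, no energy and no bond order. The structures say this: partner A is `COC(=O)[CH:9]=[N+:5]=[N-:3]`, which bears N3, N5 and C9, and partner B is `[CH2:4]=[C:8](C)C`, which bears C4 and C8. C9 carries the ester group and one hydrogen. C8 carries two methyl groups, and C4 is a methylene end. C9-C8 forms and N3-C4 forms, so a ring closes, and the product as drawn is a five-membered ring that contains N5 and N3 joined by a double bond.

How did the reasoning run from there? The forecaster reasoned that the ester group on C9 draws electron density away from that carbon. It reasoned that the two methyl groups on C8 enrich the alkene and direct its reactivity toward C4. The approach of C9 to C8 was expected to be the harder one, so the forecaster pictured the nitrogen end reaching the open methylene carbon while the carbon-carbon contact stayed longer. The forecaster judged that the two partners do little to activate each other, so the barrier should be neither small nor prohibitive. The forecaster argued that trading two pi bonds for two sigma bonds should release much energy, so the transition state should come early and its forming bonds should be long.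

What has to be known to begin with? Whether the located saddle point belongs to this ring closure at all. The optimised structure has the reacting atoms in a ring of five, with the ester carbonyl group in the s-trans arrangement relative to the C9-N5 bond, and shows a single imaginary frequency of 467i cm-1. On the course of the path, the path has a single stage.

Next, how close have the carbon atoms come? The saddle point shows a C9-C8 distance of 2.28 Å at the transition state. The forecast of 2.45 Å for C9-C8 is 0.17 Å longer than the calculated value. For scale, the finished ring has a C9-C8 distance of 1.56 Å at the product end of the path.

And the nitrogen end? The geometry there has an N3-C4 distance of 2.13 Å at the transition state. For this second contact, the forecast of 2.15 Å for N3-C4 is 0.02 Å longer than the calculated value and counts as a hit. The same contact ends as an N3-C4 distance of 1.48 Å at the product end of the path.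

Lengths alone do not tell how much bonding is present, and a definition is needed: by bond order is meant the Wiberg bond order in the IAO basis, by charge the IAO charge, at B3LYP-D3(BJ)/def2-SVP. With that settled, the calculation finds C9-C8 with a bond order of 0.34 at the transition state and N3-C4 with a bond order of 0.39. The pi systems that feed these bonds appear as C8-C4 with a bond order of 1.50, C9-N5 with a bond order of 1.21 and N5-N3 with a bond order of 2.27. How much of each change is that? C9-C8 has covered 36% of the way to its product bond order, and N3-C4 has covered 39% of the way to its product bond order. Set side by side, N3-C4 and C9-C8 are about equally far along at the transition state. Over the pair, the two forming bonds have made 37% of their change in bond order on average at the transition state. As to where the saddle point lies along the change: the blind forecast that the transition state would be early holds: this is an early transition state.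

What does it cost to get there? Before any energy the convention must be fixed: what follows is electronic energy with zero-point energy at ωB97M-V/def2-TZVP on geometries from B3LYP-D3(BJ)/def2-SVP in the gas phase wherever nothing else is named, with each barrier counted from the separated molecules. Which partner pays for its deformation can be asked directly: the electronic distortion energy of partner A at B3LYP-D3(BJ)/def2-SVP in the gas phase, 25.6 kcal/mol, is larger than that of partner B, 11.1 kcal/mol. Against those costs stands an electronic interaction energy of -19.7 kcal/mol between the two distorted partners at the transition state at B3LYP-D3(BJ)/def2-SVP in the gas phase. On the optimisation surface itself the climb appears as a barrier in electronic energy above the separated molecules at B3LYP-D3(BJ)/def2-SVP in the gas phase that comes to 17.1 kcal/mol. What lies beyond the saddle point? The ring closure comes with a -25.5 kcal/mol reaction energy in electronic energy with zero-point energy between the separate, relaxed molecules of the two sides at ωB97M-V/def2-TZVP//B3LYP-D3(BJ)/def2-SVP in the gas phase. How high, finally, is the climb itself? The computed answer is a barrier in electronic energy with zero-point energy above the separated molecules at ωB97M-V/def2-TZVP//B3LYP-D3(BJ)/def2-SVP in the gas phase that comes to 23.7 kcal/mol. The blind forecast of 17.0 kcal/mol for the barrier in electronic energy with zero-point energy above the separated molecules at ωB97M-V/def2-TZVP//B3LYP-D3(BJ)/def2-SVP in the gas phase lies 6.7 kcal/mol under the calculated value.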